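The case discussed here starts from two small neutral partners. In `Cc1cccc[n:1]1` the ring nitrogen N1 has two ring carbons as neighbours, and one of them bears a methyl group. In `C[CH2:9][Cl:8]` the methylene carbon C9 carries a methyl group and the chlorine Cl8. The reaction as drawn is `Cc1cccc[n:1]1.C[CH2:9][Cl:8]>>Cc1cccc[n+:1]1[CH2:9]C.[Cl-:8]`. The step drawn here, read from left to right, is a Menshutkin-type alkylation of an azine at nitrogen by an alkyl halide. Two bonds are involved: N1-C9 forms and C9-Cl8 breaks. As drawn, N1 ends with an ethyl group and a positive formal charge, and the chlorine leaves as chloride.

From these structures one would expect the methyl group beside N1 to stand in the way of attack at that nitrogen. The forecaster reasoned that the methyl group on C9 should make attack at that carbon harder as well. It judged chloride a leaving group of middling quality. The forecaster concluded that these features would push the barrier upward. It reasoned that the nitrogen would have to be close before chloride could depart, so N1-C9 should change earlier than C9-Cl8. The forecaster judged that the transition state would be late because the medium would favour the ionic products and the step would be endothermic or nearly so; the first reason is mistaken, since stabilising the products tends to make a transition state earlier. It expected the path to pass a single transition state with no intermediate, in one stage.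

The calculation can now speak to each of these points, and its terms need stating. The level is B3LYP-D3(BJ)/ma-def2-SVP (with p functions on hydrogen) in a conductor-like polarizable continuum model of acetonitrile and the energies are given in electronic energy, unless something else is named; a barrier is counted from the complex of the two partners; the geometries were optimised in that medium too. Charges are IAO charges and bond orders are Wiberg bond orders in the IAO basis.

In the calculation, the bonds to watch are N1-C9 and C9-Cl8: 27% into the stretch of the path in which the bonds change, the electronic energy at B3LYP-D3(BJ)/ma-def2-SVP (with p functions on hydrogen) in a conductor-like polarizable continuum model of acetonitrile stands at 14.2 kcal/mol above the complex of the two partners; N1-C9 is 2.39 Å long (bond order 0.15), C9-Cl8 is 2.19 Å long (0.64).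

Where does the transition state lie? The transition state comes at 41% of the stretch of the path in which the bonds change. How far have the two bonds come there? At the transition state, N1-C9 is less advanced than C9-Cl8. The blind forecast that the transition state would be late does not hold: judged by how far the bond changes have come at the transition state, 41% on average (under 40% early, over 60% late), the transition state is central; the per cent of the stretch says where it lies on the way, which is another measure.

In what sequence do N1-C9 and C9-Cl8 change along the path? The blind forecast that N1-C9 would change before C9-Cl8 along the path has the numbers leaning against it: they put C9-Cl8 ahead, though not by enough on every measure for a firm call.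

How high is the transition state? The calculation arrives at a barrier in electronic energy above the complex of the two partners at ωB97M-V/def2-TZVP//B3LYP-D3(BJ)/ma-def2-SVP (with p functions on hydrogen) in a conductor-like polarizable continuum model of acetonitrile that comes to 22.9 kcal/mol. The path itself carries a barrier in electronic energy above the complex of the two partners at B3LYP-D3(BJ)/ma-def2-SVP (with p functions on hydrogen) in a conductor-like polarizable continuum model of acetonitrile that comes to 16.0 kcal/mol. The blind forecast of 28.0 kcal/mol for the barrier in electronic energy above the complex of the two partners at B3LYP-D3(BJ)/ma-def2-SVP (with p functions on hydrogen) in a conductor-like polarizable continuum model of acetonitrile lies 12.0 kcal/mol over the calculated value.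

Then the atoms to look at are N1, C9 and Cl8 again: 76% into the stretch of the path in which the bonds change, the electronic energy at B3LYP-D3(BJ)/ma-def2-SVP (with p functions on hydrogen) in a conductor-like polarizable continuum model of acetonitrile stands at 5.1 kcal/mol above the complex of the two partners; N1-C9 is 1.87 Å long (bond order 0.69), C9-Cl8 is 2.71 Å long (0.11).

At 76% of that stretch the path is not yet at its end: the energy there lies 26.8 kcal/mol above the minimum at the product end of the path. In the calculation the step has a reaction energy of -21.7 kcal/mol in electronic energy between the minima at the two ends of the path at B3LYP-D3(BJ)/ma-def2-SVP (with p functions on hydrogen) in a conductor-like polarizable continuum model of acetonitrile. The blind forecast that the step would be endothermic or nearly so does not hold at this level.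

How many stages does the path have? The blind forecast that the path would run in one stage holds: the path runs in one stage. B3LYP-D3(BJ)/ma-def2-SVP puts this step's reaction energy too low: on the same geometries ωB97M-V/def2-TZVP gives -13.4 kcal/mol.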